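Of the four paths by which a nitrone and propene can close to a five-membered ring, which has the lowest barrier, and what do their transition states look like?

The nitrone is drawn as `CC[N+:8](=[CH2:4])[O-:1]`. N8 carries the ethyl group and the formal positive charge, O1 carries the formal negative charge, and C4 is a bare methylene end joined to N8 by a double bond. Propene is drawn as `C[CH:6]=[CH2:2]`. C6 bears the methyl group, and C2 is the unsubstituted methylene end.

Two bonds must form, and the ends of the two molecules can be paired in two ways. One way, drawn as `CC[N+:8](=[CH2:4])[O-:1].C[CH:6]=[CH2:2]>>CC[N:8]1[CH2:4][CH2:2][C@H:6](C)[O:1]1`, forms C4-C2 and O1-C6, and its ring `CC[N:8]1[CH2:4][CH2:2][C@H:6](C)[O:1]1` has the methyl-bearing carbon bonded to O1. The other way, drawn as `CC[N+:8](=[CH2:4])[O-:1].C[CH:6]=[CH2:2]>>CC[N:8]1[CH2:4][C@@H:6](C)[CH2:2][O:1]1`, forms C4-C6 and O1-C2, and its ring `CC[N:8]1[CH2:4][C@@H:6](C)[CH2:2][O:1]1` has the methyl-bearing carbon bonded to C4. Each way comes as an exo and an endo path, named with the methyl group as reference and making the same bonds. That gives four paths: exo and endo with the substituted carbon at oxygen, and exo and endo with the substituted carbon at carbon. In each of them C4-N8 drops to a single bond, and the carbon-carbon double bond of propene drops to a single bond.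

From the drawn charges the forecaster reasoned that C4 would be the electrophilic end of the dipole and that O1 would be the nucleophilic end. It reasoned that the methyl group would push electron density toward C2 and that C2 should carry the larger coefficient in the highest occupied orbital. The forecaster expected that C2 would pair with C4 and that O1 would close onto C6. The forecaster argued that the small oxygen would also make a better neighbour for the methyl group than C4 next to the ethyl-bearing nitrogen would. The forecaster expected that both paths with the substituted carbon at carbon would lie clearly above both paths with it at oxygen. Within each pair the forecaster judged that exo would lie slightly below endo, since a methyl group would offer no compensating attraction. The forecaster judged that the lowest barrier would belong to the exo path at oxygen, that its endo partner would come next, that the exo path at carbon would come third, and that the endo path at carbon would have the highest barrier.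

Unless something else is named, an energy here is an electronic energy at ωB97M-V/def2-TZVP on geometries from B3LYP-D3(BJ)/def2-SVP in the gas phase and a barrier is counted from the separated molecules. On the order of the four barriers, the blind forecast that the barriers would rise in the order the exo substituted carbon at oxygen path, the endo substituted carbon at oxygen path, the exo substituted carbon at carbon path and the endo substituted carbon at carbon path holds as far as the calculation tells them apart: in rising order of the barrier in electronic energy above the separated molecules at ωB97M-V/def2-TZVP//B3LYP-D3(BJ)/def2-SVP in the gas phase: the exo substituted carbon at oxygen path, 11.3 kcal/mol; the endo substituted carbon at oxygen path, 14.4 kcal/mol, and the exo substituted carbon at carbon path, 14.4 kcal/mol, and the endo substituted carbon at carbon path, 15.2 kcal/mol, about the same. At this level, though, the paths at carbon lie closer to the endo path at oxygen than the forecaster expected, and not clearly above it.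

Next come the saddle points, where the reacting atoms form a ring of five atoms in every path. The bond orders are of Wiberg's kind, in the IAO basis, at B3LYP-D3(BJ)/def2-SVP. The optimised structure of the first path has 2.16 Å for C4-C2 and 2.18 Å for O1-C6 at the transition state of the exo substituted carbon at oxygen path. C4-C2 has covered 40% of the way to its product bond order, and O1-C6 has covered 33% of the way to its product bond order. Its partner shows 2.18 Å for C4-C2 and 2.17 Å for O1-C6 at the transition state of the endo substituted carbon at oxygen path. C4-C2 has covered 40% of the way to its product bond order, and O1-C6 has covered 34% of the way to its product bond order. Turning to the other pairing of the ends, the structure has 2.15 Å for C4-C6 and 2.15 Å for O1-C2 at the transition state of the exo substituted carbon at carbon path. C4-C6 has covered 41% of the way to its product bond order, and O1-C2 has covered 36% of the way to its product bond order. The remaining path shows 2.14 Å for C4-C6 and 2.14 Å for O1-C2 at the transition state of the endo substituted carbon at carbon path. C4-C6 has covered 42% of the way to its product bond order, and O1-C2 has covered 36% of the way to its product bond order. For the position along the path, the transition state is early in all four paths.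

For the finished rings, in rising order of the reaction energy in electronic energy between the separate, relaxed molecules of the two sides at ωB97M-V/def2-TZVP//B3LYP-D3(BJ)/def2-SVP in the gas phase: the exo substituted carbon at oxygen path, -35.9 kcal/mol, and the endo substituted carbon at oxygen path, -34.9 kcal/mol, about the same; the endo substituted carbon at carbon path, -33.4 kcal/mol, and the exo substituted carbon at carbon path, -33.4 kcal/mol, about the same.

Now the paths side by side. Within the pair at oxygen, the barrier in electronic energy above the separated molecules at ωB97M-V/def2-TZVP//B3LYP-D3(BJ)/def2-SVP in the gas phase of the endo substituted carbon at oxygen path lies 3.1 kcal/mol above that of the exo substituted carbon at oxygen path. For the two exo forms, the exo substituted carbon at oxygen path is favoured over the exo substituted carbon at carbon path, of the paths computed, and the barrier in electronic energy above the separated molecules at ωB97M-V/def2-TZVP//B3LYP-D3(BJ)/def2-SVP in the gas phase of the exo substituted carbon at carbon path lies 3.1 kcal/mol above that of the exo substituted carbon at oxygen path.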